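I start with what is drawn. The alkene `[CH2:4]=[CH:1]C` has a methylene end, C4, and an internal carbon, C1, that bears one methyl group and one hydrogen. The alkene `[CH2:4]=[C:1](C)C` has the same methylene end, and its C1 bears two methyl groups. That is the one change: a hydrogen on C1 becomes a methyl group. The partner is `C=[N:2][N:6](C)C` in both cases. N2 is the imine nitrogen, and N6 is the amino nitrogen with its two methyl groups. N6-C1 forms, N2-C4 forms, N6-N2 breaks, and C1-C4 drops to a single bond. The reacting atoms make a ring of four atoms. The varied group sits directly on C1, an atom that gains a bond.

What would a chemist make of that? The forecaster reasoned that the imine end would be the electrophile and the alkene the nucleophile. It reasoned that positive charge would build on C1 with N2 bonding to C4. It expected the methyl member to carry that charge at a tertiary-like carbon and to be the better nucleophile. It expected the two methyl groups on C1 to get in the way of the methyl groups on N6. It judged that this would take back part of the electronic gain and leave the rest. It assumed that the complex of the two partners would differ little between the two alkenes. The forecaster expected the methyl member to have the lower barrier, and it guessed the size of the gap too.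

I fix the ground for energies: the level is ωB97M-V/def2-TZVP//B3LYP-D3(BJ)/def2-SVP in the gas phase and the energies are given in electronic energy, unless something else is named; a barrier is counted from the complex of the two partners. The blind forecast that the methyl member would have the lower barrier does not hold: the barrier in electronic energy above the complex of the two partners at ωB97M-V/def2-TZVP//B3LYP-D3(BJ)/def2-SVP in the gas phase for the hydrogen member, 74.2 kcal/mol, is lower than that for the methyl member, 76.6 kcal/mol. On the size of the gap, the blind forecast of 2.5 kcal/mol for the gap by which the methyl member would lie below the other, both barriers taken in electronic energy above the complex of the two partners at ωB97M-V/def2-TZVP//B3LYP-D3(BJ)/def2-SVP in the gas phase, came out 4.9 kcal/mol too large. Now the two barriers side by side: the barrier in electronic energy above the complex of the two partners at ωB97M-V/def2-TZVP//B3LYP-D3(BJ)/def2-SVP in the gas phase of the methyl member lies 2.4 kcal/mol above that of the hydrogen member.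

Now the transition states. The change sits on C1. The bond to ask about next is N6-C1. N6-C1 at the transition state of the methyl member, 1.61 Å, is longer than that bond at the transition state of the hydrogen member, 1.56 Å. Then N2-C4, the bond at the methylene end. N2-C4 at the transition state of the hydrogen member, 2.03 Å, is longer than that bond at the transition state of the methyl member, 1.97 Å. Then N6-N2, the bond that breaks. I also want progress along each bond, and bond orders are Wiberg bond orders in the IAO basis, at B3LYP-D3(BJ)/def2-SVP. The two members are about the same in the N6-N2 distance, the mean share of their change in bond order that the three forming and breaking bonds have made and the synchronicity, all at the transition state.

I rank the bonds of the hydrogen member. At the transition state of the hydrogen member, N6-C1 is further along than N2-C4, and at the transition state of the hydrogen member, N2-C4 is further along than N6-N2. Now the methyl member. At the transition state of the methyl member, N6-C1 is further along than N2-C4, and at the transition state of the methyl member, N2-C4 is further along than N6-N2. The transition state is central in both members.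

Where does the step end? In both products C4 carries N2 and C1 carries N6, and the methylene on N2 keeps its double bond to N2. The reaction energy in electronic energy between the minima at the two ends of the path at ωB97M-V/def2-TZVP//B3LYP-D3(BJ)/def2-SVP in the gas phase for the methyl member, -22.7 kcal/mol, is higher than that for the hydrogen member, -26.6 kcal/mol.

One check on the method remains. The hydrogen member has a 72.9 kcal/mol barrier in electronic energy above the complex of the two partners at B3LYP-D3(BJ)/def2-SVP in the gas phase for the hydrogen member. The methyl member comes to a 76.6 kcal/mol barrier in electronic energy above the complex of the two partners at B3LYP-D3(BJ)/def2-SVP in the gas phase for the methyl member.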